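Start with the structures in `c1ccc([N+:4](=[CH2:2])[O-:8])cc1.CC(=O)[C:5](C)=[CH2:6]>>CC(=O)[C@:5]1(C)[CH2:2][N:4](c2ccccc2)[O:8][CH2:6]1`, and look at what sits on the reacting atoms. In the left-hand molecule, N4 carries a phenyl group and O8, and a double bond joins it to the methylene end C2. N4 bears a formal positive charge and O8 a formal negative one. In the other molecule, C5 carries a methyl group and an acetyl group, and a double bond joins it to the methylene end C6.

What has to happen? C2-C5 forms and O8-C6 forms, so a ring of five atoms closes.

As drawn, from left to right, this step is a 1,3-dipolar cycloaddition of a nitrone to an alkene.

What can you get from the drawing alone? The forecaster reasoned that the methyl and acetyl groups on C5 would push the barrier up. It thought the acetyl group would also help the attack of C2 and win part of that back. It reasoned that the phenyl group on N4 would add a penalty. And the energy of the whole step? The forecaster expected the two new bonds to pay for the step, and it reasoned that the ring closure and the lost conjugation at C5 would give part of that back.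

Time to open the calculation. What follows is electronic energy at ωB97M-V/def2-TZVP on geometries from B3LYP-D3(BJ)/def2-SVP in the gas phase, with each barrier counted from the separated molecules, wherever nothing else is named.

So how high is the saddle point? The calculation finds a 7.6 kcal/mol barrier at ωB97M-V/def2-TZVP//B3LYP-D3(BJ)/def2-SVP in the gas phase, in electronic energy, above the separated molecules. The blind forecast of 16.0 kcal/mol for the barrier in electronic energy above the separated molecules at ωB97M-V/def2-TZVP//B3LYP-D3(BJ)/def2-SVP in the gas phase turned out 8.4 kcal/mol too high.

That is the bare electronic energy, and you can now climb through the other kinds. The next rung is a 9.2 kcal/mol barrier at ωB97M-V/def2-TZVP//B3LYP-D3(BJ)/def2-SVP in the gas phase, in electronic energy with zero-point energy, above the separated molecules. After it you meet an 8.6 kcal/mol barrier at ωB97M-V/def2-TZVP//B3LYP-D3(BJ)/def2-SVP in the gas phase, in enthalpy, above the separated molecules.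

The free energy of activation is the free energy of the saddle point minus that of the starting molecules, the quantity that enters a rate expression.

Free energy enters with a 22.5 kcal/mol barrier at ωB97M-V/def2-TZVP//B3LYP-D3(BJ)/def2-SVP in the gas phase, in free energy (harmonic, 1 atm), above the separated molecules. A different treatment of the low modes brings a 23.3 kcal/mol barrier at ωB97M-V/def2-TZVP//B3LYP-D3(BJ)/def2-SVP in the gas phase, in free energy (low modes after Grimme, 1 atm), above the separated molecules. A change of standard state yields a 20.6 kcal/mol barrier at ωB97M-V/def2-TZVP//B3LYP-D3(BJ)/def2-SVP in the gas phase, in free energy (harmonic, 1 M), above the separated molecules. That standard state paired with the low-mode treatment leaves you with a 21.4 kcal/mol barrier at ωB97M-V/def2-TZVP//B3LYP-D3(BJ)/def2-SVP in the gas phase, in free energy (low modes after Grimme, 1 M), above the separated molecules.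

What happens if you change the method and leave the structures alone? Keeping the structures of the saddle point and of the minima on both sides as B3LYP-D3(BJ)/def2-SVP gave them, the barrier in electronic energy above the separated molecules in the gas phase is 2.1 kcal/mol at B3LYP-D3(BJ)/def2-SVP, 6.8 kcal/mol at B3LYP-D3(BJ)/def2-TZVP, 6.1 kcal/mol at M06-2X/6-311+G(d,p), 4.7 kcal/mol at ωB97X-D/def2-SVP and 7.6 kcal/mol at ωB97M-V/def2-TZVP.

Now take each level against the one that made the geometries. Going from B3LYP-D3(BJ)/def2-SVP to B3LYP-D3(BJ)/def2-TZVP//B3LYP-D3(BJ)/def2-SVP, in electronic energy in the gas phase, raises the barrier, counted from the separated molecules, by 4.7 kcal/mol. Likewise, going from B3LYP-D3(BJ)/def2-SVP to M06-2X/6-311+G(d,p)//B3LYP-D3(BJ)/def2-SVP, in electronic energy in the gas phase, raises the barrier, counted from the separated molecules, by 4.0 kcal/mol. The third comparison is this: going from B3LYP-D3(BJ)/def2-SVP to ωB97X-D/def2-SVP//B3LYP-D3(BJ)/def2-SVP, in electronic energy in the gas phase, raises the barrier, counted from the separated molecules, by 2.6 kcal/mol.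

And what does a continuum medium do to the climb? The barrier, counted from the separated molecules, rises by 2.2 kcal/mol on the way from the gas phase into a conductor-like polarizable continuum model of acetonitrile, at B3LYP-D3(BJ)/def2-SVP, in electronic energy, and the barrier, counted from the separated molecules, rises by 1.5 kcal/mol on the way from the gas phase into the SMD (solvation model based on density) continuum model of acetonitrile, at B3LYP-D3(BJ)/def2-SVP, in electronic energy. For the second medium, the barrier, counted from the separated molecules, rises by 1.1 kcal/mol on the way from the gas phase into a conductor-like polarizable continuum model of toluene, at B3LYP-D3(BJ)/def2-SVP, in electronic energy, and the barrier, counted from the separated molecules, rises by 1.3 kcal/mol on the way from the gas phase into the SMD (solvation model based on density) continuum model of toluene, at B3LYP-D3(BJ)/def2-SVP, in electronic energy.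

Where does the step lead? It ends at a reaction energy of -35.5 kcal/mol at ωB97M-V/def2-TZVP//B3LYP-D3(BJ)/def2-SVP in the gas phase, in electronic energy, between the separate, relaxed molecules of the two sides. The blind forecast of -26.0 kcal/mol for the reaction energy in electronic energy between the separate, relaxed molecules of the two sides at ωB97M-V/def2-TZVP//B3LYP-D3(BJ)/def2-SVP in the gas phase turned out 9.5 kcal/mol too high. The path shows a reaction energy of -27.4 kcal/mol at ωB97M-V/def2-TZVP//B3LYP-D3(BJ)/def2-SVP in the gas phase, in electronic energy, between the minima at the two ends of the path. You also get a reaction energy of -21.4 kcal/mol at B3LYP-D3(BJ)/def2-SVP in the gas phase, in electronic energy, between the minima at the two ends of the path.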